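`C[C:3](=O)[OH:2].C[C:8](N)=[CH2:7]`

The bonds to be made and broken, C3-C8, O2-C7 and C3-O2, are read from the reaction as drawn, `C[C:3](=O)[OH:2].C[C:8](N)=[CH2:7]>>C[C:3](=O)[C@@:8](C)(N)[CH2:7][OH:2]`. The steps of one class all share one pattern of changing bonds between the same elements; in this step a carbon-carbon bond forms, a carbon-oxygen bond forms, a carbon-oxygen bond breaks and a carbon-carbon double bond becomes a single bond; the members are steps that start from two molecules, taken from a public data set and computed anew. Of a structure only the changing bonds, and which of them have an atom in common, decide on membership; 10 non-hydrogen atoms is the largest member's size. Acetic acid, `C[C:3](=O)[OH:2]`, supplies C3, its carboxyl carbon, which bears a methyl group and a doubly bonded oxygen, and O2, its hydroxyl oxygen, which bears a hydrogen. The enamine `[CH2:7]=[C:8](C)N` supplies C8, which bears a methyl group and an amino group, and C7, a methylene end joined to C8 by the double bond. C3 and O2 are bonded in the acid, and C7 and C8 are bonded in the enamine; the two new bonds link these pairs crosswise, C3 to C8 and O2 to C7. At the saddle point the reacting atoms form a ring of four atoms, in the sequence C3, C8, C7, O2. C3-O2 breaks and C8-C7 drops to a single bond. In the product, `C[C:3](=O)[C@@:8](C)(N)[CH2:7][OH:2]`, C3 is a ketone carbon, C8 is a stereocentre bearing the acetyl group, the methyl group, the amino group and C7, and C7 is a methylene carbon bearing the hydroxyl oxygen O2. On geometries from B3LYP-D3(BJ)/def2-SVP throughout: electronic energies in the gas phase, with barriers from the separated molecules. From M06-2X/def2-TZVP to ωB97M-V/def2-TZVP this step's barrier goes from 67.1 kcal/mol to 64.8 kcal/mol: by -2.3 kcal/mol. Its class, 179 steps computed alike, has a median of -2.8 kcal/mol for that change, with eight of ten from -4.1 kcal/mol to -1.7 kcal/mol: this step lies inside that span. To estimate the barrier at ωB97M-V/def2-TZVP of a next step computed alike, take its barrier at M06-2X/def2-TZVP, add the median of the class and keep 1.3 kcal/mol as allowance; eight of ten or more of the counted steps lay inside. With nothing added this step's barriers at M06-2X/def2-TZVP and at ωB97M-V/def2-TZVP lie 2.3 kcal/mol apart; the class's median added gives a sum of 64.3 kcal/mol, 0.5 kcal/mol away: within the allowance. This step belongs to the 179 steps counted.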